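Two reactions, one change, and I start from the drawings. The cyano member: `C/[N+:4]([O-:7])=[CH:5]/C#N.FC(F)(F)[N:3]=[CH2:2]>>C[N:4]1[O:7][CH2:2][N:3](C(F)(F)F)[C@H:5]1C#N`. The acetyl member: `CC(=O)/[CH:5]=[N+:4](/C)[O-:7].FC(F)(F)[N:3]=[CH2:2]>>CC(=O)[C@@H:5]1[N:4](C)[O:7][CH2:2][N:3]1C(F)(F)F`. The group that varies stands on C5, directly on the carbon of the dipole's double bond to N4. That carbon also bears a hydrogen. N4 bears a methyl group and O7. In the partner imine, N3 bears the trifluoromethyl group and C2 is the methylene end. I read the new bonds off the products: C5-N3 forms, O7-C2 forms, and a ring of five atoms closes through N4. C5-N4 drops to a single bond, and N3-C2 drops to a single bond. C5 gains a bond, and the changed group sits right on it. Nothing else differs between the two.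

What does the swap do to the barrier? What happens at the transition state, bond by bond? Which charges differ?

I need energies now. Unless something else is named, an energy here is an electronic energy at ωB97M-V/def2-TZVP on geometries from B3LYP-D3(BJ)/def2-SVP in the gas phase and a barrier is counted from the separated molecules. In the calculation, going from the acetyl member to the cyano member raises the barrier in electronic energy above the separated molecules at ωB97M-V/def2-TZVP//B3LYP-D3(BJ)/def2-SVP in the gas phase by 2.8 kcal/mol, from 5.1 kcal/mol to 7.9 kcal/mol.

I turn to the transition states. Bond orders are Wiberg bond orders in the IAO basis and charges are IAO charges, at B3LYP-D3(BJ)/def2-SVP. The group stands on C5. The bond to ask about now is C5-N3. How does it stand against O7-C2 in the acetyl member? At the transition state of the acetyl member, O7-C2 is further along than C5-N3. How far have the two forming bonds come in each member? The mean share of their change in bond order that the two forming bonds have made at the transition state of the acetyl member, 46%, and that at the transition state of the cyano member, 46%, are about the same. Along the path, the transition state is central in both members. How evenly do the two bonds change? The synchronicity at the transition state of the cyano member, 0.80, is larger than that at the transition state of the acetyl member, 0.63.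

I move on to the charges, atom by atom. C5 carries the changed group. At C5 I find a charge of 0.00 e on C5 at the transition state of the cyano member, against a charge of -0.02 e on C5 at the transition state of the acetyl member. N3 is the atom bonding to C5, and I take it next. The charge on N3 at the transition state of the acetyl member, -0.42 e, is more negative than that at the transition state of the cyano member, -0.37 e. O7 and C2 are the two ends of the other new bond. The charge on O7 at the transition state of the acetyl member, -0.34 e, is more positive than that at the transition state of the cyano member, -0.37 e, and the charge on C2 at the transition state of the cyano member, -0.03 e, is more negative than that at the transition state of the acetyl member, 0.00 e.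

Where does each step end? In the calculation, the reaction energy in electronic energy between the separate, relaxed molecules of the two sides at ωB97M-V/def2-TZVP//B3LYP-D3(BJ)/def2-SVP in the gas phase for the cyano member, -25.5 kcal/mol, is higher than that for the acetyl member, -27.9 kcal/mol. The barrier also comes from the geometry's own level: the barrier in electronic energy above the separated molecules at B3LYP-D3(BJ)/def2-SVP in the gas phase for the acetyl member, 2.8 kcal/mol, is lower than that for the cyano member, 5.0 kcal/mol.

Which charge at the transition state goes with the barrier in this pair?

In this pair the lower barrier in electronic energy above the separated molecules at ωB97M-V/def2-TZVP//B3LYP-D3(BJ)/def2-SVP in the gas phase goes with the more negative charge on N3 at the transition state.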